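What did the forecaster have in hand? The two drawn structures, the list of bonds that change, and the level and medium of the calculation. It had no energy, no geometry of the saddle point and no bond order.

What do the structures say? The reactant is `C=[C:3](C)[C@:4](C)(O)[C:1](C)=[O:6]`, the product `C=[C:3](C)[C@:1]1(C)[O:6][C@@:4]1(C)O`. In the reactant C4 carries a hydroxyl group, a methyl group, the alkenyl carbon C3 and the carbonyl carbon C1. In the product C3 is bonded to C1, and C1, O6 and C4 make a ring of three atoms. C1-C3 forms, C4-O6 forms, and C4-C3 breaks. The double bond C1-O6 drops to a single bond. The four reacting atoms form a ring of four at the transition state.

How did the forecaster come to a barrier? The forecaster reasoned that the alkenyl carbon could bridge both carbons through its pi system and so ease the shift. It thought that the hydroxyl and methyl groups would support positive character growing on C4. Against this, the forecaster argued that the product gives up the carbonyl pi bond for a small ring and should lie above the reactant. It expected a thermal rearrangement with no catalyst to be costly in itself.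

How did it picture the transition state? The forecaster inferred that a product of high energy should draw the transition state toward itself, so that it would be late. It expected C4-C3 to be stretched beyond a normal single bond. It expected C4-O6 to be largely made, though longer than in the finished ring.

What does the geometry look like? The calculation gives lengths of 1.63 Å for C1-C3 and 2.31 Å for C4-O6 and 2.27 Å for C4-C3 at the transition state.

How far has each bond come? A word on the terms: charges are IAO charges and bond orders are Wiberg bond orders in the IAO basis, at B3LYP-D3(BJ)/def2-SVP on the data set's geometries. The calculation gives C1-C3 with a bond order of 0.76 at the transition state, C4-O6 with a bond order of 0.21 and C4-C3 with a bond order of 0.15. The former carbonyl bond appears as C1-O6 with a bond order of 1.22. On the share of change of the two carbon-carbon bonds: C1-C3 stands at 76% of its change in bond order, and C4-C3 stands at 84% of its change in bond order. For the closing of the ring, C4-O6 stands at 17% of its change in bond order. On the two forming bonds: at the transition state, C1-C3 is further along than C4-O6. On the average of all three: the three forming and breaking bonds have made 59% of their change in bond order on average at the transition state.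

Where does the charge sit? The calculation finds a charge of 0.37 e on C4 and a charge of -0.70 e on O6.

How high is the saddle point? On the convention: barriers are counted from the reactant as the data set optimised it on its own; unless something else is named they are given in electronic energy, in the gas phase, at B3LYP-D3/TZVP. The energies are the RGD1 data set's own, at B3LYP-D3/TZVP; the set assigned the saddle point to this reaction with a trained classifier and reports no path followed from it at a DFT level; bond orders and charges are ours, at B3LYP-D3(BJ)/def2-SVP on the data set's geometries. The calculation gives a barrier of 62.3 kcal/mol in electronic energy at B3LYP-D3/TZVP in the gas phase (above the reactant as the data set optimised it on its own). Between the two sides it gives a reaction energy of 19.5 kcal/mol in electronic energy at B3LYP-D3/TZVP in the gas phase (between the molecules of the two sides, each as the data set optimised it on its own). For the way back it gives a reverse barrier in electronic energy at B3LYP-D3/TZVP in the gas phase (above the product as the data set optimised it on its own) that comes to 42.8 kcal/mol.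

What became of each item? On the barrier: the blind forecast of 48.0 kcal/mol for the barrier in electronic energy at B3LYP-D3/TZVP in the gas phase (above the reactant as the data set optimised it on its own) lies 14.3 kcal/mol under the calculated value. On the breaking bond: the blind forecast of 2.15 Å for C4-C3 at the transition state is 0.12 Å shorter than the calculated value and counts as a hit. On the bond from oxygen to C4: the forecast of 1.95 Å for C4-O6 is 0.36 Å shorter than the calculated value. On the position of the transition state: the blind forecast that the transition state would be late does not hold: this is a central transition state.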